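`CC[C:3]#[N+:4][O-:9].O=C/[CH:5]=[CH:2]/c1ccco1>>CC[C:3]1=[N:4][O:9][C@@H:5](C=O)[C@@H:2]1c1ccco1`

`CC[C:3]#[N+:4][O-:9].O=C/[CH:5]=[CH:2]/C(F)(F)F>>CC[C:3]1=[N:4][O:9][C@H:5](C=O)[C@H:2]1C(F)(F)F`

The two reactions shown share their class: either one, taken from left to right as drawn, is a 1,3-dipolar cycloaddition of a nitrile oxide to an alkene.

The 2-furyl member and the trifluoromethyl member start from the same nitrile oxide: an ethyl group on C3, C3 triple-bonded to N4, and N4 bonded to O9, with a positive formal charge on N4 and a negative one on O9. The partner on the left-hand side is in each case an alkene with a C2-C5 double bond and an aldehyde group on C5. The right-hand side of each reaction is one neutral molecule, a five-membered ring of C3, N4, O9, C5 and C2. Two bonds are new there: C3-C2 forms and O9-C5 forms, and that closes the ring. No bond is gone outright. C2-C5 drops to a single bond, C3-N4 is a double bond on the right-hand side, and the formal charges are gone from N4 and O9. The one group that is changed stands on C2: a furan ring joined through the carbon next to its oxygen in the 2-furyl member, and a carbon bearing three fluorines in the trifluoromethyl member. On the left-hand side it sits directly on the alkene carbon C2, an atom whose bonds change. On the right-hand side it sits on that same atom, now a ring carbon joined to C3 through the new bond.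

One definition serves both members: right-hand side less left-hand side, taken between the separate, relaxed molecules of the two sides; the four reaction energies are electronic energies, computed at B3LYP-D3(BJ)/def2-SVP; lower means more negative or less positive, and a lower member is named only where the two differ by more than 1.0 kcal/mol; structures are not part of the comparison: reactants and products are the gas-phase ones in both media.

For the reaction energy in the gas phase the calculation returns -31.6 kcal/mol for the 2-furyl member and -42.8 kcal/mol for the trifluoromethyl member: the trifluoromethyl member is lower in reaction energy by 11.2 kcal/mol.

In a conductor-like polarizable continuum model of toluene the reaction energy of the 2-furyl member is -30.2 kcal/mol and that of the trifluoromethyl member -41.5 kcal/mol; the trifluoromethyl member's reaction energy is the lower of the two, by 11.3 kcal/mol.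

On paper, the trifluoromethyl member's reaction forwards and the 2-furyl member's backwards add up to an exchange, whose energy is the trifluoromethyl member's reaction energy less the 2-furyl member's.

Putting the conductor-like model of toluene in place of the gas phase shifts the 2-furyl member's reaction energy by +1.4 kcal/mol and the trifluoromethyl member's by +1.3 kcal/mol; that takes the difference from -11.2 kcal/mol to -11.3 kcal/mol: a change of 0.1 kcal/mol.

Within the class (865 counted pairs from 961 reactions), the median shift of a reaction energy is 0.4 kcal/mol in size, the median change of a difference 0.3 kcal/mol; eight in ten differences change by 0.7 kcal/mol or less; ranking is possible in the gas phase for 624 pairs: in the conductor-like model of toluene the ranking comes out the same in 589, opposite in none, too close to call in 35; this pair was itself counted.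

In the case of one more pair from this class, no correction is applied: the difference in the gas phase is taken over in the conductor-like model of toluene, and eight times out of ten that misses by 0.7 kcal/mol or less; the lower member stays the lower in 589 of 624 pairs that can be ranked; the 0.3 kcal/mol of a difference compares with 0.4 kcal/mol for a reaction energy on its own: larger, though not double; what is measured is the change of medium, not the error of the continuum model.

Held against that rule, this pair's difference changes by 0.1 kcal/mol, within the rule's 0.7 kcal/mol; the ranking is the same both times: the trifluoromethyl member lies lower in the gas phase and in the conductor-like model of toluene.

How often such an estimate holds was counted on some computed cases of the class; for further cases it may hold less often.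

With the geometries unchanged, a better level, ωB97M-V/def2-TZVP, gives gas-phase reaction energies of -41.2 kcal/mol for the 2-furyl member and -48.6 kcal/mol for the trifluoromethyl member.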